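`c1c(cc(cc1)Cn1nnc(C(=O)/C=C(/c2cc(c(c([c:6]2)OC[CH:2]=[CH2:4])O)O)O)c1C)F`

The bond to make is C4-C6 and the bond to watch is C4-C2, and both stand in the reaction as we draw it: `c1c(cc(cc1)Cn1nnc(C(=O)/C=C(/c2cc(c(c([c:6]2)OC[CH:2]=[CH2:4])O)O)O)c1C)F>>[CH2:4]1[c:6]2c(cc(O)c(O)c2OC[CH:2]1)/C(=C/C(=O)c1nnn(Cc2cc(F)ccc2)c1C)O`. Nothing has to break outright. In the reactant, C6 is the ring carbon that carries the unpaired electron, and C4 is the methylene end of the allyl group, doubly bonded to C2. In the product, C6 is bonded to C4, C4-C2 is a single bond, and C2 carries the unpaired electron. In kind, the step is a closure of a six-membered ring by an aryl radical on an allyl group.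

What sits around the reacting atoms? The allyl group hangs from an oxygen on the ring carbon next to C6. On the other side of C6 stands the ring carbon that bears the long side chain with the triazole. Two hydroxyl groups occupy the neighbouring ring carbons beyond the allyl oxygen.

So let us write our questions on the board. How close do C4 and C6 come at the transition state? How long is C4-C2 in that same structure? What is the barrier, and where does the step finish?

We take the new bond now. The saddle point shows C4-C6 of length 2.29 Å in the transition structure, and beside it we set C4-C6 at 1.51 Å at the product end. For the other bond, we put three pictures side by side: C4-C2 at 1.32 Å at the reactant end, C4-C2 at 1.35 Å in the transition state and C4-C2 at 1.49 Å in the path's last minimum.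

Now we turn to the energies: barriers start from the starting minimum, in gas-phase electronic energy. Both geometries and energies stem from the neural network potential OrbMol v2. What height do we write beside the transition state? The computation shows a 5.7 kcal/mol barrier. And for the step as a whole, we write down a reaction energy of -35.3 kcal/mol from the first minimum to the last. The path began from a single initial conformer. The potential aims to copy ωB97M-V in def2-TZVPD.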